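I start with what is drawn. The diene `[CH2:7]=[CH:1]/[CH:3]=[CH:2]/Cl` runs C2, C3, C1, C7. C2 carries a chlorine; C7 is a plain methylene end. The partner `[CH2:6]=[C:9](Br)C=O` has a double bond C6-C9. C9 carries a bromine and the aldehyde group; C6 is a bare methylene. C7-C6 forms and C2-C9 forms, so a ring closes. C7-C1, C3-C2 and C6-C9 each drop to a single bond, and C1-C3 rises to a double bond. The product is `O=C[C@]1(Br)CCC=C[C@H]1Cl`. The reacting atoms form a ring of six atoms at the transition state, which is exo, with the aldehyde's carbonyl group s-cis to the double bond C6-C9.

How high is the climb? The forecaster reasoned that the aldehyde group and the bromine would let the diene donate into the partner. It thought the chlorine would help the diene only mildly. It expected the chlorine, the bromine and the aldehyde to come close at one of the new bonds, and it expected a cost from that. For the reaction energy, the forecaster reasoned that trading two pi bonds for two sigma bonds should release a lot. It expected the packed quaternary carbon and the lost conjugation of the enal to take back part of that gain.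

Now I need a convention: energies are given in electronic energy at ωB97M-V/def2-TZVP//B3LYP-D3(BJ)/def2-SVP in the gas phase, unless something else is named, and a barrier is counted from the separated molecules. The saddle point then stands at a barrier of 16.0 kcal/mol in electronic energy above the separated molecules at ωB97M-V/def2-TZVP//B3LYP-D3(BJ)/def2-SVP in the gas phase. On the climb, the blind forecast of 19.0 kcal/mol for the barrier in electronic energy above the separated molecules at ωB97M-V/def2-TZVP//B3LYP-D3(BJ)/def2-SVP in the gas phase was 3.0 kcal/mol too high. The calculation finds a reaction energy in electronic energy between the separate, relaxed molecules of the two sides at ωB97M-V/def2-TZVP//B3LYP-D3(BJ)/def2-SVP in the gas phase that comes to -46.8 kcal/mol. The blind forecast of -34.0 kcal/mol for the reaction energy in electronic energy between the separate, relaxed molecules of the two sides at ωB97M-V/def2-TZVP//B3LYP-D3(BJ)/def2-SVP in the gas phase was 12.8 kcal/mol too high.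

Next I change the kind of energy, one step at a time. With vibrations at rest included, I get a barrier of 17.8 kcal/mol in electronic energy with zero-point energy above the separated molecules at ωB97M-V/def2-TZVP//B3LYP-D3(BJ)/def2-SVP in the gas phase. Then comes a barrier of 17.2 kcal/mol in enthalpy above the separated molecules at ωB97M-V/def2-TZVP//B3LYP-D3(BJ)/def2-SVP in the gas phase. The free energy of activation is the free energy of the transition state minus that of the chosen starting point, and it is the quantity that enters the rate. In its plainest form it is a barrier of 30.7 kcal/mol in free energy (harmonic, 1 atm) above the separated molecules at ωB97M-V/def2-TZVP//B3LYP-D3(BJ)/def2-SVP in the gas phase. Treating the low modes differently and changing the standard state, I arrive at a barrier of 29.7 kcal/mol in free energy (low modes after Grimme, 1 M) above the separated molecules at ωB97M-V/def2-TZVP//B3LYP-D3(BJ)/def2-SVP in the gas phase.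

From where do I count? The same saddle point also means a barrier of 18.2 kcal/mol in electronic energy above the complex of the two partners at ωB97M-V/def2-TZVP//B3LYP-D3(BJ)/def2-SVP in the gas phase.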